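Start with the groups you can read off this drawing, a carbonyl group flanked by two methylene groups and, across the ring from it, a chlorine and a phenyl group on a carbon-carbon double bond: `Cl[C:7]1=[C:4](c2ccccc2)[CH2:5][C:1](=[O:6])[CH2:9]1>>[O+:6]#[C-:1].Cl[C:7](=[CH2:9])[C:4](c1ccccc1)=[CH2:5]`. The step drawn here, read from left to right, is a cheletropic loss of carbon monoxide from a cyclic ketone to a diene. What is the molecule on the left? It is a five-membered ring ketone, `[O:6]=[C:1]1[CH2:9][C:7](Cl)=[C:4](c2ccccc2)[CH2:5]1`, and you can walk its ring atom by atom: C1, C5, C4, C7, C9, and back to C1. C1 is the carbonyl carbon and bears O6. C5 and C9 each carry two hydrogens beyond their ring bonds. C4 bears the phenyl group, C7 the chlorine, and these two atoms share the only double bond of the ring. Which bonds are lost? C9-C1 breaks and C5-C1 breaks: these are the two ring bonds at the carbonyl carbon, and the drawing shows no new bond between atoms that were apart. What becomes of C1? It leaves the ring with O6 as carbon monoxide, `[C-:1]#[O+:6]`, and the bond between these two atoms, double in the ketone, is drawn triple there, with a formal positive charge on O6 and a formal negative charge on C1. And the remaining four carbons? C9-C7 rises to a double bond, C4-C5 rises to a double bond, and C7-C4 drops to a single bond. The ring is gone: you now have the open-chain diene `[CH2:9]=[C:7](Cl)[C:4](=[CH2:5])c1ccccc1`, with C5 and C9 as methylene ends, the phenyl group on C4 and the chlorine on C7. Barriers from the reactant at its lowest located minimum, in electronic energy, in the gas phase, on geometries optimised at B3LYP-D3(BJ)/def2-SVP. At M06-2X/def2-TZVP this step's barrier is 55.7 kcal/mol, at ωB97M-V/def2-TZVP 57.5 kcal/mol: a move by +1.8 kcal/mol. The 378 steps of its class computed alike show +2.4 kcal/mol in the median for that change, eight of ten between +2.0 kcal/mol and +2.7 kcal/mol: this step lies under the lower end of that span. For a next step of this class computed alike: add the class's median to the barrier at M06-2X/def2-TZVP and allow for 0.4 kcal/mol: so near the sum came to the barrier at ωB97M-V/def2-TZVP in eight of ten or more of these steps. For this step the sum did not come within the allowance: 58.1 kcal/mol, 0.6 kcal/mol from its barrier at ωB97M-V/def2-TZVP.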